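In `FC(F)(F)[C:4]#[CH:8].C[BH:1]C>>C[B:1](C)/[CH:8]=[CH:4]/C(F)(F)F`, a trifluoromethyl group sits on C4 of the terminal alkyne, whose other carbon, C8, carries a single hydrogen, and B1 of the borane carries two methyl groups and the hydrogen H1. The step drawn here, read from left to right, is a hydroboration of an alkyne by a free monomeric borane, boron and hydrogen adding to one side over four centres. Two bonds form between the two molecules, C8-B1 and C4-H1, and one breaks, B1-H1, the bond that holds H1 on boron in the reactant. C8-C4, drawn as a triple bond in the alkyne, is drawn as a double bond in the product. In the product `C[B:1](C)/[CH:8]=[CH:4]/C(F)(F)F`, B1 bears C8 in place of H1, C8 bears B1 and one hydrogen, and C4 bears the former H1 and the trifluoromethyl group. The two barriers told here count from the separated molecules; in this class two molecules meet at the saddle point; all at B3LYP-D3(BJ)/def2-SVP in the gas phase, the geometries and harmonic frequencies too. At absolute zero the vibrations still hold energy, the zero-point energy; its change up to the saddle point corrects the electronic barrier. This step has an electronic barrier of 2.3 kcal/mol; with zero-point energy it stands at 4.1 kcal/mol: a correction of +1.8 kcal/mol. In the 76 steps counted for this class the median correction is +1.8 kcal/mol, four in five from +0.1 kcal/mol to +2.2 kcal/mol; this step's correction lies inside that range. With 1.8 kcal/mol added, the electronic barrier met the barrier with zero-point energy within 1.7 kcal/mol in at least four of five counted steps; the same serves for a further step of the class. For this step the sum is 4.1 kcal/mol, the computed barrier 4.1 kcal/mol: a gap of 0.0 kcal/mol, inside the margin.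

How often such an estimate holds was counted on some computed cases of the class; for further cases it may hold less often.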